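Which groups sit on the reacting atoms in `C[N-:3][N+:8]#[C:1]C(F)(F)F.CC(C)(C)C[C:7]#[CH:2]>>CC(C)(C)C[c:7]1[n:3](C)[n:8][c:1](C(F)(F)F)[cH:2]1`? C1 carries the trifluoromethyl group, N3 carries a methyl group, and N8 stands between them. In the other partner, C7 bears the neopentyl group and C2 bears one hydrogen. C1-C2 and N3-C7 are the two new bonds, and they close the ring of `Cn1nc(C(F)(F)F)cc1CC(C)(C)C`. The step drawn here, read from left to right, is a 1,3-dipolar cycloaddition of a nitrile imine to an alkyne.

How high should the climb be, and where should the step lead? The forecaster reasoned that the trifluoromethyl group would lower the acceptor orbital of the dipole. It thought that the interaction with the filled orbital of the alkyne would grow stronger. The forecaster argued that nitrile imines should be reactive dipoles in any case. Bending the linear dipole should cost some energy, and the neopentyl group should add a further cost. The forecaster reasoned that two pi bonds would become two sigma bonds. It expected further gain from the new ring and from the loss of the high-energy dipole. That should make the step exothermic.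

How high is the climb in the calculation? Unless something else is named, an energy here is an electronic energy at ωB97M-V/def2-TZVP on geometries from B3LYP-D3(BJ)/def2-SVP in the gas phase, and a barrier is counted from the complex of the two partners. The saddle point comes out with a barrier in electronic energy above the complex of the two partners at ωB97M-V/def2-TZVP//B3LYP-D3(BJ)/def2-SVP in the gas phase that comes to 13.3 kcal/mol. The blind forecast of 13.0 kcal/mol for the barrier in electronic energy above the complex of the two partners at ωB97M-V/def2-TZVP//B3LYP-D3(BJ)/def2-SVP in the gas phase lies 0.3 kcal/mol under the calculated value and counts as a hit.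

What happens to that barrier when the bare electronic energy gives way to other kinds of energy? Zero-point energy comes first, with a barrier in electronic energy with zero-point energy above the complex of the two partners at ωB97M-V/def2-TZVP//B3LYP-D3(BJ)/def2-SVP in the gas phase that comes to 12.8 kcal/mol. Enthalpy is next, with a barrier in enthalpy above the complex of the two partners at ωB97M-V/def2-TZVP//B3LYP-D3(BJ)/def2-SVP in the gas phase that comes to 12.2 kcal/mol. Going from electronic energy to enthalpy at B3LYP-D3(BJ)/def2-SVP in the gas phase lowers the barrier, counted from the complex of the two partners, by 1.1 kcal/mol.

The free energy of activation is the difference in free energy between the saddle point and the complex it starts from, the quantity that governs the rate of the step. The harmonic treatment gives a barrier in free energy (harmonic, 1 atm) above the complex of the two partners at ωB97M-V/def2-TZVP//B3LYP-D3(BJ)/def2-SVP in the gas phase that comes to 13.3 kcal/mol. The low modes after Grimme bring a barrier in free energy (low modes after Grimme, 1 atm) above the complex of the two partners at ωB97M-V/def2-TZVP//B3LYP-D3(BJ)/def2-SVP in the gas phase that comes to 13.2 kcal/mol. The standard state is the final thing to vary, with a barrier in free energy (harmonic, 1 M) above the complex of the two partners at ωB97M-V/def2-TZVP//B3LYP-D3(BJ)/def2-SVP in the gas phase that comes to 13.3 kcal/mol and a barrier in free energy (low modes after Grimme, 1 M) above the complex of the two partners at ωB97M-V/def2-TZVP//B3LYP-D3(BJ)/def2-SVP in the gas phase that comes to 13.2 kcal/mol.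

And what does the method do, with the structures kept as they are? On the geometries optimised at B3LYP-D3(BJ)/def2-SVP, the saddle point's and those of the minima on both sides, the barrier in electronic energy above the complex of the two partners in the gas phase comes to 12.0 kcal/mol at B3LYP-D3(BJ)/def2-SVP, 11.6 kcal/mol at B3LYP-D3(BJ)/def2-TZVP, 13.8 kcal/mol at M06-2X/6-31G(d), 11.1 kcal/mol at PBE0-D3(BJ)/def2-SVP and 13.3 kcal/mol at ωB97M-V/def2-TZVP. One by one, in electronic energy in the gas phase, the change from B3LYP-D3(BJ)/def2-SVP to B3LYP-D3(BJ)/def2-TZVP//B3LYP-D3(BJ)/def2-SVP moves the barrier, counted from the complex of the two partners, by 0.4 kcal/mol, which counts as about the same. Next, in electronic energy in the gas phase, the change from B3LYP-D3(BJ)/def2-SVP to PBE0-D3(BJ)/def2-SVP//B3LYP-D3(BJ)/def2-SVP moves the barrier, counted from the complex of the two partners, by 0.9 kcal/mol, which counts as about the same. Finally, in electronic energy in the gas phase, the change from B3LYP-D3(BJ)/def2-SVP to M06-2X/6-31G(d)//B3LYP-D3(BJ)/def2-SVP raises the barrier, counted from the complex of the two partners, by 1.8 kcal/mol.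

Where does the step lead? The path ends with a -110.3 kcal/mol reaction energy in electronic energy between the minima at the two ends of the path at ωB97M-V/def2-TZVP//B3LYP-D3(BJ)/def2-SVP in the gas phase. The geometry's method returns a -105.6 kcal/mol reaction energy in electronic energy between the minima at the two ends of the path at B3LYP-D3(BJ)/def2-SVP in the gas phase. The blind forecast of -78.0 kcal/mol for the reaction energy in electronic energy between the minima at the two ends of the path at ωB97M-V/def2-TZVP//B3LYP-D3(BJ)/def2-SVP in the gas phase lies 32.3 kcal/mol over the calculated value.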